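Which bonds have to be made and broken in `CC(C)(C)[N+:4](=[CH2:6])[O-:1].C[C:7]#[CH:8]>>CC(C)(C)[N:4]1[CH2:6][C:7](C)=[CH:8][O:1]1`, and what becomes of its barrier between two kinds of calculation?

Let us start with the bonds. Two bonds have to form: C6-C7 and O1-C8. The step drawn here, read from left to right, is a 1,3-dipolar cycloaddition of a nitrone to an alkyne.

Now take each molecule in turn. The nitrone offers a chain of three atoms, C6, N4 and O1. C6 is a methylene end with two hydrogens, and it is doubly bonded to N4 as drawn. N4 carries a formal positive charge and the tert-butyl group. O1 carries a formal negative charge and is bonded to N4 alone.

The alkyne offers two atoms, C7 and C8, joined by a triple bond. C7 bears a methyl group, and C8 bears one hydrogen. The two ends of this alkyne differ, and the drawing tells us which end goes where: the methylene end C6 joins the methyl-bearing C7, and O1 joins C8, the carbon with the hydrogen.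

Two bonds already present change as well. C6-N4 drops to a single bond, and C7-C8 drops to a double bond. No bond is lost outright, and O1 remains bonded to N4. The tert-butyl group and the methyl group each stay on the atom that bears them.

At the saddle point the reacting atoms form a ring of five atoms.

The product has a new five-membered ring, closed through both new bonds, and it carries formal charges on neither N4 nor O1, with the ring's double bond between the two former alkyne carbons.

Both barriers are electronic energies in the gas phase, counted from the separated molecules, on geometries from B3LYP-D3(BJ)/def2-SVP. At B3LYP-D3(BJ)/def2-SVP this step's barrier is 11.3 kcal/mol, at B3LYP-D3(BJ)/def2-TZVP 15.6 kcal/mol: a move by +4.3 kcal/mol. Over 194 steps of the class, computed alike, that change has a median of +4.6 kcal/mol; its middle eight tenths run from +3.8 kcal/mol to +5.4 kcal/mol: this step lies inside that span. What to allow for on a next step of this class computed alike: 0.8 kcal/mol around the barrier at B3LYP-D3(BJ)/def2-SVP with the class's median added, as in eight of ten or more of these steps. On this step itself 11.3 kcal/mol with the median added gives 15.9 kcal/mol, 0.3 kcal/mol from the 15.6 kcal/mol at B3LYP-D3(BJ)/def2-TZVP: within that allowance; with nothing added the two barriers lie 4.3 kcal/mol apart; this step is itself among the 194 steps counted.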